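Question: for the rearrangement `C=[CH:2][N:9](O)N[C:7](N)=[O:4]>>C=[CH:2][O:4][C@:7]1(N)N[N:9]1O`, how high is the barrier, and what does the saddle point look like?

The forecaster could see the two drawn structures, the bonds that change, the level and the medium; no energy, length or bond order was in its view. The reactant is `C=[CH:2][N:9](O)N[C:7](N)=[O:4]` and the product is `C=[CH:2][O:4][C@:7]1(N)N[N:9]1O`. Read off the drawings, N9-C2 breaks, C2-O4 forms and N9-C7 forms. A three-membered ring holding N9, C7 and the nitrogen between them appears in the product. C7-O4 is drawn double in the reactant and drops to a single bond in the product. The reacting atoms C2, N9, C7 and O4 make up a ring of four atoms.

The forecaster reasoned that the vinyl carbon has no lone pair to help its own transfer. It pictured this carbon held partly by both N9 and O4 in a tight four-centre arrangement. The forecaster argued that the carbonyl double bond and its conjugation with the neighbouring nitrogen would be given up. It reasoned that the small ring should leave the product well above the open reactant in energy, and that the hydroxyl and amino groups would offer no real compensation. On the barrier, the forecaster concluded that it should be high. The forecaster inferred that a step so costly in energy should have a late transition state. At that point the new carbon-oxygen bond was expected to be largely made. The nitrogen-carbon bond to the vinyl group was expected to be clearly stretched.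

Now the geometry of the saddle point. The calculation gives N9-C7 at 1.53 Å and C2-O4 at 1.80 Å and N9-C2 at 1.80 Å at the transition state. For what lies behind the lengths, the charges are IAO charges and the bond orders are of Wiberg's kind, in the IAO basis, at B3LYP-D3(BJ)/def2-SVP on the data set's geometries. On these terms the calculation gives a bond order of 0.51 for C2-O4 at the transition state and a bond order of 0.54 for N9-C2. For the ring-closing bond it gives a bond order of 0.70 for N9-C7. On how these two new bonds compare: at the transition state, N9-C7 is further along than C2-O4. As an overall figure, on average the three forming and breaking bonds stand at 60% of their change in bond order at the transition state.

The energies come next, and energies are given in electronic energy at B3LYP-D3/TZVP in the gas phase, unless something else is named, and a barrier is counted from the reactant as the data set optimised it on its own. The energies are the RGD1 data set's own, at B3LYP-D3/TZVP; the set assigned the saddle point to this reaction with a trained classifier and reports no path followed from it at a DFT level; bond orders and charges are ours, at B3LYP-D3(BJ)/def2-SVP on the data set's geometries. For the forward direction the calculation gives a 102.2 kcal/mol barrier in electronic energy at B3LYP-D3/TZVP in the gas phase (above the reactant as the data set optimised it on its own). Between the two sides it gives a reaction energy of 45.8 kcal/mol in electronic energy at B3LYP-D3/TZVP in the gas phase (between the molecules of the two sides, each as the data set optimised it on its own). For the way back it gives a reverse barrier of 56.4 kcal/mol in electronic energy at B3LYP-D3/TZVP in the gas phase (above the product as the data set optimised it on its own).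

The verdicts follow, guess by guess. On the height of the barrier: the blind forecast of 62.0 kcal/mol for the barrier in electronic energy at B3LYP-D3/TZVP in the gas phase (above the reactant as the data set optimised it on its own) came out 40.2 kcal/mol too low. On the position of the saddle point: the blind forecast that the transition state would be late holds: the saddle point is late. On the new bond to oxygen: the blind forecast of 1.90 Å for C2-O4 at the transition state came out 0.10 Å too long, which counts as a hit. On the bond that the vinyl carbon gives up: the forecast of 2.05 Å for N9-C2 came out 0.25 Å too long.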